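Start at the reactant end of the path, where every bond is still as drawn on the left of this scheme: `O=c1o[cH:4][c:5](C(F)(F)F)[cH:2][cH:6]1.CO[C:9]#[CH:7]>>CO[C:9]1=[CH:7][C@H:6]2C(=O)O[C@@H:4]1[C:5](C(F)(F)F)=[CH:2]2`. The step drawn here, read from left to right, is a Diels-Alder reaction of a 2-pyrone with an alkyne.

On the left stand two small molecules. The pyrone is a six-membered ring of five carbons and one oxygen, and it is a cyclic ester: the ring oxygen is joined on one side to the unlabelled carbonyl carbon and on the other to C4. Walk around the ring from that oxygen and you meet C4, which carries a hydrogen, then C5, which carries the trifluoromethyl group, then C2 and C6, each with a hydrogen, and then the carbonyl carbon again. The two ring positions to watch are C4 and C6. C4 sits next to the ring oxygen, and its neighbour C5 holds the trifluoromethyl group. C6 sits next to the carbonyl carbon. The other molecule is methoxyacetylene, a terminal alkyne. C7 is its end carbon and bears a hydrogen. C9 is its inner carbon and bears the methoxy group through the oxygen.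

Now read across the arrow. Two bonds form. The new bond C6-C7 joins the ring carbon beside the carbonyl to the hydrogen-bearing end of the alkyne. The new bond C4-C9 joins the ring carbon beside the oxygen to the methoxy-bearing alkyne carbon. Nothing breaks outright; the rest of the change is in bond order. With the pyrone written in alternating bonds, C5-C4 drops to a single bond, C6-C2 drops to a single bond, and C2-C5 rises to a double bond. C7-C9 goes from a triple bond to a double bond.

The product is a bridged bicycle with C4 and C6 as its bridgeheads, each keeping its hydrogen. Three bridges span them: C7 and C9, joined by a double bond and carrying the methoxy group on C9; C2 and C5, joined by a double bond and carrying the trifluoromethyl group on C5; and the ring oxygen with the carbonyl carbon, the ester link kept whole.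

Counted from the complex of the two partners, the energies are electronic, at B3LYP-D3(BJ)/def2-SVP in the gas phase; how far a bond has come is measured by the share made of its change in Wiberg bond order from end to end of the path. This step's barrier is 24.7 kcal/mol and its reaction energy -40.8 kcal/mol. At the saddle point C6-C7 measures 2.36 Å (bond order 0.28) and C4-C9 measures 2.13 Å (bond order 0.34). 32%: so far, on the mean, the two forming bonds have come at the saddle point; over 157 steps of the class, computed alike, the median is 33%, and the middle eight tenths run from 31% to 35%: this step lies at the lower edge of that span, within a point of its end. Halved at the median of their reaction energies, -31.9 kcal/mol, these steps show a median of 32% at the saddle points of the more downhill half and of 34% in the other half: in this class the bonds have come less far at the saddle points of the more downhill steps; this step is of the more downhill half. Three classes, computed alike and ordered by their median reaction energies, each with that median and, behind it, the median of how far the bonds have come at its saddle points: a 1,3-dipolar cycloaddition of a nitrile ylide to an alkyne, 69 steps: -89.7 kcal/mol, 17%; this step's class, 157 steps: -31.9 kcal/mol, 33%; a cheletropic loss of sulfur dioxide from a 3-sulfolene to a diene, 495 steps: +1.0 kcal/mol, 54%. A next step of this step's class has 2 points to allow for around the class's median: eight of ten or more of its steps keep within that; less far the more downhill that next step is. At the more reliable ωB97M-V/def2-TZVP the median reaction energy for the cheletropic loss of sulfur dioxide from a 3-sulfolene to a diene would be about +14 kcal/mol in place of +1.0 kcal/mol.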